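`CC(=O)/[CH:8]=[N+:4](\C)[CH2-:1].CC(C)[C:5]#[CH:9]`

Two new bonds have to be made, C8-C5 and C1-C9, and no bond has to be broken outright. The drawn change in the alkyne lies in C5-C9, a triple bond on the left and a double bond on the right, and in the other partner C8-N4 drops from a double bond to a single bond. The step as drawn is `CC(=O)/[CH:8]=[N+:4](\C)[CH2-:1].CC(C)[C:5]#[CH:9]>>CC(=O)[C@H:8]1[N:4](C)[CH2:1][CH:9]=[C:5]1C(C)C`. The step drawn here, read from left to right, is a 1,3-dipolar cycloaddition of an azomethine ylide to an alkyne.

The azomethine ylide `CC(=O)/[CH:8]=[N+:4](\C)[CH2-:1]` holds a chain of three atoms: C8, N4 and C1. N4 carries a formal positive charge and a methyl group. C1 is a methylene end with a formal negative charge. C8 bears one hydrogen and an acetyl group, and it is doubly bonded to N4. The alkyne `CC(C)[C:5]#[CH:9]` is terminal: C9 carries a hydrogen and C5 carries an isopropyl group. Each end of the three-atom chain meets one alkyne carbon, C8 being joined to C5 and C1 to C9. The drawn product `CC(=O)[C@@H:8]1[C:5](C(C)C)=[CH:9][CH2:1][N:4]1C` has no formal charges. It contains a five-membered ring with one nitrogen atom. Around that ring the atoms run C8, N4, C1, C9, C5 and back to C8. The acetyl group on C8 and the isopropyl group on C5 stand on neighbouring ring atoms, the double bond of the ring lies between C5 and C9, and C8 is a stereocentre in the drawing.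

What follows is electronic energy at B3LYP-D3(BJ)/def2-SVP in the gas phase, with each barrier counted from the complex of the two partners, wherever nothing else is named. By bond order is meant the Wiberg bond order in the IAO basis.

Where on the path does the transition state lie? The transition state is reached at 32% of the stretch of the path in which the bonds change. How high is the climb to that point? The climb comes out as an 8.5 kcal/mol barrier above the complex of the two partners, in electronic energy at B3LYP-D3(BJ)/def2-SVP in the gas phase. Beside it stands a 10.5 kcal/mol barrier above the complex of the two partners, in electronic energy at ωB97M-V/def2-TZVP//B3LYP-D3(BJ)/def2-SVP in the gas phase. The transition state has the s-cis shape, with the oxygen of the carbonyl group on C8 on the same side of its bond to C8 as the double bond to N4.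

How far have the two forming bonds changed at the transition state? The two forming bonds have made 25% of their change in bond order at the transition state, on average: by that measure (under 40% early, over 60% late) it is early; where it lies on the way, in per cent of the stretch, is another measure. The path runs in one stage.

The atoms to watch along the path are the pairs C8, C5 and C1, C9. For these two pairs, at 49% of the stretch of the path in which the bonds change, the electronic energy at B3LYP-D3(BJ)/def2-SVP in the gas phase is 3.9 kcal/mol above the complex of the two partners, with C8-C5 at 2.43 Å (bond order 0.37), C1-C9 at 1.97 Å (0.61). Then, for the same pairs of atoms, at 99% of that stretch the energy is -39.7 kcal/mol, with C8-C5 at 1.73 Å (bond order 0.87), C1-C9 at 1.54 Å (0.99).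

The point at 99% of that stretch is not the path's end: its energy stands 11.8 kcal/mol above the minimum at the product end of the path. The calculation gives a reaction energy of -51.5 kcal/mol between the minima at the two ends of the path, in electronic energy at B3LYP-D3(BJ)/def2-SVP in the gas phase.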